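How does this ketene add to this alkyne, and which of the new bonds forms first?

Let us start from the drawing, `O=[C:4]=[C:6](F)F.C1CC1[C:2]#[CH:9]>>O=[C:4]1[C:6](F)(F)[CH:9]=[C:2]1C1CC1`, and read it atom by atom. In the ketene, C4 is the central carbon: it carries the oxygen and is joined to C6. C6 is the far end of the ketene and carries two fluorine atoms. In the alkyne, C2 carries the cyclopropyl ring, and C9 is the terminal carbon, the only one of the four reacting atoms with a hydrogen on it.

As drawn, from left to right, this step is a [2+2] cycloaddition of a ketene with an alkyne to a cyclobutenone.

The drawn product holds a ring of four carbon atoms. Two bonds form to make it: C6-C9 and C4-C2. C6-C4 drops to a single bond, and C2-C9, triple in the alkyne, is drawn double in the product. The oxygen stays on C4, the two fluorine atoms stay on C6, and the cyclopropyl ring stays on C2, which puts that ring right next to the carbonyl carbon.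

What the drawing leaves open is the path itself, so let us walk along it from the reactant end. Before any energy, one convention: energies are given in electronic energy at B3LYP-D3(BJ)/def2-SVP in the gas phase and a barrier is counted from the complex of the two partners, unless something else is named. Likewise, by bond order is meant the Wiberg bond order in the IAO basis.

Keep your eye on two pairs of atoms, C6 with C9 and C4 with C2: 1% of the way along the stretch of the path in which the bonds change, the electronic energy at B3LYP-D3(BJ)/def2-SVP in the gas phase lies 4.7 kcal/mol above the complex of the two partners; C6-C9 measures 2.88 Å (bond order 0.02), C4-C2 measures 2.39 Å (0.10).

Where does the transition state lie? 20% of the stretch of the path in which the bonds change lies before the transition state.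

How high does it stand? The calculation gives a barrier that comes to 9.4 kcal/mol above the complex of the two partners, in electronic energy at B3LYP-D3(BJ)/def2-SVP in the gas phase. Beside it stands a barrier that comes to 11.8 kcal/mol above the complex of the two partners, in electronic energy at ωB97M-V/def2-TZVP//B3LYP-D3(BJ)/def2-SVP in the gas phase.

Is that transition state early or late? Early or late is judged here by the bond orders: on average the two forming bonds have come 26% of their way at the transition state (early under 40%, late over 60%), which makes it early; the place on the way, in per cent of the stretch, is a second measure.

Which of the two new bonds is further along at the transition state? At the transition state, C4-C2 is further along than C6-C9.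

The path runs in one stage.

Now the sequence: do the two new bonds change together or one after the other? Along the path C6-C9 lags behind C4-C2.

At what point of the stretch does each bond reach the middle of its change? C4-C2 has made half of its change by 23% of the stretch of the path in which the bonds change, and C6-C9 has made half of its change by 64% of that stretch.

Now return to the same atoms, C6 with C9 and C4 with C2: 25% of the way along the stretch of the path in which the bonds change, the electronic energy at B3LYP-D3(BJ)/def2-SVP in the gas phase lies 8.8 kcal/mol above the complex of the two partners; C6-C9 measures 2.67 Å (bond order 0.19), C4-C2 measures 1.72 Å (0.56).

The point at 25% of that stretch is not the path's end: its energy stands 77.5 kcal/mol above the minimum at the product end of the path. The whole step carries a reaction energy that comes to -68.7 kcal/mol between the minima at the two ends of the path, in electronic energy at B3LYP-D3(BJ)/def2-SVP in the gas phase.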